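The drawing places the groups at the reacting atoms: `CC/[CH:8]=[N+:1](/C)[CH2-:4].CO/[CH:3]=[CH:7]/C>>CC[C@@H:8]1[N:1](C)[CH2:4][C@@H:3](OC)[C@@H:7]1C`. The step drawn here, read from left to right, is a 1,3-dipolar cycloaddition of an azomethine ylide to an alkene. In the ylide, C8 carries an ethyl group and one hydrogen and is double-bonded to N1, which bears a methyl group and the formal positive charge; C4, the other end, is a methylene carbon with the formal negative charge. The alkene has a methoxy group on C3 and a methyl group on C7, drawn trans across the C7-C3 double bond, and each of these two carbons bears one hydrogen. Two bonds form, C8-C7 and C4-C3, joining the ends of the ylide to the alkene carbons. C8-N1 drops to a single bond, and C7-C3 drops to a single bond. The product is a neutral, saturated five-membered ring, drawn with defined stereocentres at C8, C7 and C3. At the saddle point the reacting atoms form a ring of five atoms, and the transition state is exo, the reference group being the methyl group on C7. The zero of every barrier is the separated molecules; the geometries are those optimised in the gas phase, and a solvent model enters by single-point energies on them; one level serves throughout, B3LYP-D3(BJ)/def2-SVP, and the energies are electronic. This step's barrier stands at 3.0 kcal/mol in the gas phase and at 4.3 kcal/mol in a conductor-like polarizable continuum model of toluene; the shift with the change of medium is +1.3 kcal/mol. Among the steps counted for the class, 168 in all, this change of medium moves the barrier by +1.3 kcal/mol in the median; +0.9 kcal/mol to +1.9 kcal/mol covers eight of ten steps; this step belongs to those counted and lies within that span. If a further step of this class is in question, add 1.3 kcal/mol to the value in the gas phase, and the result estimates that step's barrier in the conductor-like model of toluene, plus or minus 0.6 kcal/mol (so far does the span reach from its median); the margin tells how well the one medium's barrier can stand in for the other's, nothing on the continuum model's accuracy. For the step at hand, 3.0 kcal/mol plus 1.3 kcal/mol gives 4.3 kcal/mol, the very value computed in the conductor-like model of toluene, to the tenth; the barrier in the gas phase, left as it is, lies 1.3 kcal/mol from the value computed in the conductor-like model of toluene.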